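`C[C:2]([CH:6]=[CH2:4])=[CH2:1].C[N:3]=[O:7]`

Student: In this set of ring closures between a diene and the nitroso compound, what does swapping the group on C2 do to the barrier, and which other quantity moves with it?

Let us begin with the one place that changes. It is the group on C2 of the diene, and six groups are tried there: methyl, fluoro, bromo, chloro, trifluoromethyl and cyano. The other partner is the same every time, `CN=O`, a nitrogen-oxygen double bond with a methyl group on the nitrogen.

Now for what the six members share. Take the methyl member as the pattern: `C[C:2]([CH:6]=[CH2:4])=[CH2:1].C[N:3]=[O:7]>>C[C:2]1=[CH:6][CH2:4][N:3](C)[O:7][CH2:1]1`. The diene is a chain of four carbons, C1, C2, C6 and C4, with C1 and C4 as its methylene ends. N3 attaches to C4, and the bond C4-N3 forms. O7 attaches to C1, and the bond C1-O7 forms. Those are the two new bonds. Inside the diene, C4-C6 drops to a single bond and C2-C1 drops to a single bond, while the middle bond C6-C2 rises to a double bond. In the nitroso partner, N3-O7 drops to a single bond. The product `CC1=CCN(C)OC1` is a ring of six atoms as drawn. In each of the six calculations the reacting atoms form a ring of six atoms at the transition state.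

Where does the varied group sit relative to all this? C2 is an inner carbon of the diene. It takes part in neither new bond itself. It is the direct neighbour of C1, the carbon that receives O7. C4, the carbon that receives N3, stands at the opposite end of the chain, with C6 in between. In the product, C2 is one carbon of the new double bond, and it still carries the group. Compare `[CH2:4]=[CH:6][C:2](=[CH2:1])F` with `[CH2:4]=[CH:6][C:2](=[CH2:1])C#N`, for instance. As drawn, the members fall into two families by the atom joined to C2. In the fluoro, chloro and bromo members that atom is a halogen. In the methyl, trifluoromethyl and cyano members it is a carbon, which bears three hydrogens, three fluorines, or a triple bond to nitrogen.

How high is the barrier in each case? A convention is needed for the energies: the level is ωB97M-V/def2-TZVP//B3LYP-D3(BJ)/def2-SVP in the gas phase and the energies are given in electronic energy, unless something else is named; a barrier is counted from the separated molecules. We go through the members as neighbours. To start, the barrier in electronic energy above the separated molecules at ωB97M-V/def2-TZVP//B3LYP-D3(BJ)/def2-SVP in the gas phase for the methyl member, 14.8 kcal/mol, and that for the fluoro member, 14.1 kcal/mol, are about the same. Moving on among the halogens, the barrier in electronic energy above the separated molecules at ωB97M-V/def2-TZVP//B3LYP-D3(BJ)/def2-SVP in the gas phase for the fluoro member, 14.1 kcal/mol, and that for the bromo member, 13.3 kcal/mol, are about the same. For the remaining pair of halogens, the barrier in electronic energy above the separated molecules at ωB97M-V/def2-TZVP//B3LYP-D3(BJ)/def2-SVP in the gas phase for the bromo member, 13.3 kcal/mol, and that for the chloro member, 13.5 kcal/mol, are about the same. Then we pass to the carbon-bound groups, where the barrier in electronic energy above the separated molecules at ωB97M-V/def2-TZVP//B3LYP-D3(BJ)/def2-SVP in the gas phase for the trifluoromethyl member, 11.3 kcal/mol, is lower than that for the chloro member, 13.5 kcal/mol. For the final pair, the barrier in electronic energy above the separated molecules at ωB97M-V/def2-TZVP//B3LYP-D3(BJ)/def2-SVP in the gas phase for the cyano member, 13.2 kcal/mol, is higher than that for the trifluoromethyl member, 11.3 kcal/mol. Across all six, the computed values span a range of 3.5 kcal/mol between the lowest and the highest value of the barrier in electronic energy above the separated molecules at ωB97M-V/def2-TZVP//B3LYP-D3(BJ)/def2-SVP in the gas phase in the series.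

Now the question that makes the series worth reading: which other quantity changes from member to member? Take the reaction energy as the candidate to begin with. The calculation places the members in rising order of the reaction energy in electronic energy between the separate, relaxed molecules of the two sides at ωB97M-V/def2-TZVP//B3LYP-D3(BJ)/def2-SVP in the gas phase: the trifluoromethyl member, -37.8 kcal/mol; the cyano member, -36.6 kcal/mol, and the bromo member, -36.3 kcal/mol, and the chloro member, -35.9 kcal/mol, and the methyl member, -35.8 kcal/mol, about the same; the fluoro member, -33.7 kcal/mol. Set that order beside the barriers above and read the two for yourself.

The second candidate is how far the two new bonds have come at the saddle point. A definition is needed here: by bond order is meant the Wiberg bond order in the IAO basis, at B3LYP-D3(BJ)/def2-SVP. Which of the two new bonds has come further? In the methyl case, C4-N3 stands at 45% of its change in bond order at the transition state of the methyl member, while C1-O7 stands at 14% of its change in bond order. As a plain statement, C4-N3 is further along than C1-O7 at the transition state of the methyl member. What about a member from the halogen family? With chlorine on C2, C4-N3 stands at 44% of its change in bond order at the transition state of the chloro member, and C1-O7 stands at 15% of its change in bond order. And the member with three fluorines on the attached carbon? There C4-N3 stands at 44% of its change in bond order at the transition state of the trifluoromethyl member, and C1-O7 stands at 13% of its change in bond order. With the cyano group, at the transition state of the cyano member, C1-O7 is less advanced than C4-N3.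

How evenly do the bonds change as a whole? The optimised saddle points show a synchronicity of 0.47 at the transition state of the methyl member, a synchronicity of 0.50 at the transition state of the chloro member and a synchronicity of 0.47 at the transition state of the trifluoromethyl member.

One question is left: where along the path does the saddle point stand? For the methyl case, the two forming bonds have made 30% of their change in bond order on average at the transition state of the methyl member. For the whole set, the transition state is early in all six members.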